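Which bonds does the step `[BH3-:6][NH3+:5].C[C:9](C)=[N:8]c1cccc(C#N)c1>>[BH2:6][NH2:5].C[CH:9](C)[NH:8]c1cccc(C#N)c1` make and break, and what stands on each of its two sides? The step drawn here, read from left to right, is a transfer of two hydrogens from an amine borane to an imine. H5-N8 and H6-C9 have to be made, and H5-N5 and B6-H6 have to be broken. The left side holds two molecules. The amine borane `[BH3-:6][NH3+:5]` consists of one boron atom, B6, joined to one nitrogen atom, N5, with three hydrogens on each; as drawn, B6 carries a formal negative charge and N5 a formal positive charge. H5 is one of the hydrogens on N5, and H6 is one of those on B6. The imine `C[C:9](C)=[N:8]c1cccc(C#N)c1` has its double bond between C9 and N8, and neither of these atoms carries a hydrogen. C9 bears two methyl groups; N8 bears a benzene ring with a cyano group meta to it. The right side also holds two molecules, `[BH2:6][NH2:5]` and `C[CH:9](C)[NH:8]c1cccc(C#N)c1`. In the first of them, B6 and N5 have two hydrogens each, and the formal charges are gone. The second is a secondary amine: the former H5 now stands on N8, the former H6 stands on C9, and C9-N8 drops to a single bond. C9 with its two methyl groups is now an isopropyl group on N8. Throughout this class two molecules become two others; each reaction energy is the difference between the separate, relaxed molecules of the two sides: what the product side has, less what the reactant side has; a single level serves throughout, B3LYP-D3(BJ)/def2-SVP in the gas phase, for geometries and harmonic frequencies too; 298.15 K, every species an ideal gas at 1 atm. For this step the calculation gives a reaction energy of -29.6 kcal/mol in electronic energy and of -27.1 kcal/mol in free energy: its correction is +2.5 kcal/mol. By itself the entropy term is +0.9 kcal/mol: no molecule is gained or lost, so little free motion is traded for vibration or back; beside the entropy term stands +1.6 kcal/mol of zero-point energy and thermal enthalpy. Whatever the class, over 2,071 computed steps in which two molecules become two others, the largest with 23 non-hydrogen atoms, the median correction is +1.9 kcal/mol, four in five from +0.1 kcal/mol to +3.7 kcal/mol; without a class to go by, the estimate is the electronic reaction energy plus 1.9 kcal/mol, give or take 1.8 kcal/mol. A step run backwards has the opposite correction, though, so that estimate holds only for steps like those counted. Among 127 counted steps of this class the median correction is +1.8 kcal/mol; +1.1 kcal/mol to +2.8 kcal/mol holds four in five; this step's own correction lies inside that range. On a further step of the class the estimate of the reaction energy in free energy is its electronic reaction energy plus 1.8 kcal/mol, give or take 1.0 kcal/mol, as far as that range reaches from the median; both margins are on the correction between the two kinds of energy, neither on the level's own error. For this step the coarser estimate is -27.7 kcal/mol, the computed value -27.1 kcal/mol: 0.6 kcal/mol away, inside the coarser rule's margin of 1.8 kcal/mol. By the class's median, -29.6 kcal/mol plus 1.8 kcal/mol, the estimate for this step is -27.8 kcal/mol: a gap of 0.7 kcal/mol to the computed -27.1 kcal/mol, inside the class's margin of 1.0 kcal/mol; on this step the rule by the count of molecules is the closer of the two.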